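`CC(C)(C)[SiH2:8][CH2:3][C:6]#[N:4]`

The silicon atom Si8 carries a tert-butyl group and two hydrogens, and its fourth bond goes to the methylene carbon C3. C3 is joined in turn to C6, the carbon of the cyano group, and the nitrogen N4 stands at the end of the chain, three bonds away from silicon. The step as drawn is `CC(C)(C)[SiH2:8][CH2:3][C:6]#[N:4]>>CC(C)(C)[SiH2:8][N:4]=[C:6]=[CH2:3]`. As drawn, from left to right, this step is a 1,3 shift of silicon from carbon to nitrogen in alpha-silyl nitriles. Setting the two sides against each other, the Si8-N4 bond forms and the Si8-C3 bond breaks, so silicon ends up bonded to nitrogen and C3 is left as a methylene end. C3-C6 gains double-bond character, and C6-N4, drawn as a triple bond on the left, is drawn as a double bond on the right. C6 thus carries a double bond to each of its two neighbours in the product. The tert-butyl group and the two hydrogens stay on silicon on both sides.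

The saddle point and the minima on both sides were optimised at B3LYP-D3(BJ)/def2-SVP. The two other levels, B3LYP-D3(BJ)/6-31G(d) and B3LYP-D3(BJ)/def2-TZVP, are single points on those structures. Three questions stand open. How high is the barrier to this shift of silicon? What does each change of basis set do to that barrier? And what energy separates the two minima? Read every energy as electronic energy at B3LYP-D3(BJ)/def2-SVP in the gas phase unless the sentence names something else, and every barrier as measured from the reactant at its lowest located minimum.

The shifts come ahead of the barriers themselves, taking one basis set after another. For the single point with the first of them, going from B3LYP-D3(BJ)/def2-SVP to B3LYP-D3(BJ)/6-31G(d)//B3LYP-D3(BJ)/def2-SVP, in electronic energy in the gas phase, lowers the barrier, counted from the reactant at its lowest located minimum, by 1.1 kcal/mol. For the other single point, going from B3LYP-D3(BJ)/def2-SVP to B3LYP-D3(BJ)/def2-TZVP//B3LYP-D3(BJ)/def2-SVP, in electronic energy in the gas phase, lowers the barrier, counted from the reactant at its lowest located minimum, by 2.8 kcal/mol.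

The barriers stand in the same order of levels, starting from the level of the optimisation. There the step has a barrier of 55.8 kcal/mol in electronic energy above the reactant at its lowest located minimum at B3LYP-D3(BJ)/def2-SVP in the gas phase. The next single point yields a barrier of 54.7 kcal/mol in electronic energy above the reactant at its lowest located minimum at B3LYP-D3(BJ)/6-31G(d)//B3LYP-D3(BJ)/def2-SVP in the gas phase. The remaining one arrives at a barrier of 53.0 kcal/mol in electronic energy above the reactant at its lowest located minimum at B3LYP-D3(BJ)/def2-TZVP//B3LYP-D3(BJ)/def2-SVP in the gas phase.

The other end of the path is the product, with silicon on N4. At the level of the optimisation, the two minima are separated by a reaction energy of 8.0 kcal/mol in electronic energy between the reactant and the product, each at its lowest located minimum at B3LYP-D3(BJ)/def2-SVP in the gas phase. The next single point yields a reaction energy of 9.8 kcal/mol in electronic energy between the reactant and the product, each at its lowest located minimum at B3LYP-D3(BJ)/6-31G(d)//B3LYP-D3(BJ)/def2-SVP in the gas phase. The remaining one arrives at a reaction energy of 6.4 kcal/mol in electronic energy between the reactant and the product, each at its lowest located minimum at B3LYP-D3(BJ)/def2-TZVP//B3LYP-D3(BJ)/def2-SVP in the gas phase.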